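I start with what the forecaster could see. It had the two drawn structures, the list of bonds that change, the method and the medium. It had no energy, no length and no bond order from the calculation.

I look at the same drawings. The reactant is `C[C@:1](N)([OH:8])[N:2](N)[NH2:4]`. C1 carries a methyl group, an amino group and the hydroxyl oxygen O8. Its neighbour N2 carries two amino groups, and one of them is N4. The product is `C[C:1](N)([NH2:4])[N:2](N)[OH:8]`. There the hydroxyl group sits on N2 and the amino group N4 sits on C1. I go through the bonds. C1-O8 breaks. N2-N4 breaks. C1-N4 forms. N2-O8 forms. The link between C1 and N2 is drawn the same on both sides. The reacting atoms C1, O8, N2 and N4 make a ring of four atoms at the transition state.

Now the forecaster's reasoning, step by step. The forecaster pictured two groups trading places across the link between carbon and nitrogen in a single event. It reasoned that a ring of four would force acute angles at every corner. It reasoned that each migrating atom would bridge two centres through partly broken bonds. The forecaster thought that the lone pairs nearby would lend some help to C1. From all this it expected a costly step. The forecaster judged that the bonds given up and the bonds won would roughly cancel. An exchange of that kind should, it argued, put the transition state in the middle of the path. It expected both bonds of the migrating nitrogen to be stretched by a comparable fraction. It expected the forming bond to N4 to be the longer of the two.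

I move on to the calculation. I take the migrating nitrogen to begin with. The bond it must give up starts with N2-N4 at 1.41 Å at the reactant end of the path. The optimised saddle point has N2-N4 at 2.17 Å at the transition state. On that distance, the forecast of 1.85 Å for N2-N4 was 0.32 Å too short.

Next, the bond that N4 makes to carbon. The same structure shows C1-N4 at 1.91 Å. The forecast of 2.05 Å for C1-N4 was 0.14 Å too long, which counts as a hit. But the guess that this forming bond would be longer than N2-N4 did not hold. Once the step is over, the path arrives at C1-N4 at 1.44 Å at the product end of the path. At the transition state, then, N2-N4 is stretched by a larger fraction than C1-N4, whereas the forecaster expected comparable fractions.

Then the oxygen side. I find C1-O8 at 1.96 Å at the transition state and N2-O8 at 2.28 Å.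

How far has each bond come? I need a convention for that: by bond order is meant the Wiberg bond order in the IAO basis, by charge the IAO charge, at B3LYP-D3(BJ)/def2-SVP. For the breaking pair, N2-N4 has made 74% of its change in bond order at the transition state, and C1-O8 has made 67% of its change in bond order. For the forming pair, C1-N4 has made 41% of its change in bond order, and N2-O8 has made 13% of its change in bond order. I note that C1-N4 is further along than N2-O8 at the transition state. Across the ring, on average the four forming and breaking bonds stand at 49% of their change in bond order at the transition state. As to where the saddle point lies on the path, the blind forecast that the transition state would be central holds: this is a central transition state.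

How do the changes run along the whole path? Along the path the bonds change in one stage. Within it, along the path N2-N4 changes before N2-O8, and along the path N2-O8 lags behind C1-O8.

I check the charge on the migrating oxygen. The starting minimum has O8 with a charge of -0.55 e at the reactant end of the path. The saddle point has O8 with a charge of -0.77 e at the transition state.

Only the energies remain. One convention covers them: unless something else is named, an energy here is an electronic energy at ωB97M-V/def2-TZVP on geometries from B3LYP-D3(BJ)/def2-SVP in the gas phase, and a barrier is counted from the minimum at the reactant end of the path. Between the two ends I read a reaction energy in electronic energy between the minima at the two ends of the path at ωB97M-V/def2-TZVP//B3LYP-D3(BJ)/def2-SVP in the gas phase that comes to 10.8 kcal/mol. At this level the result lies uphill of the forecaster's guess that the bonds given up and won would roughly cancel. How high is the climb? The computed path has a barrier of 87.1 kcal/mol in electronic energy above the minimum at the reactant end of the path at ωB97M-V/def2-TZVP//B3LYP-D3(BJ)/def2-SVP in the gas phase. Set against this height, the blind forecast of 58.0 kcal/mol for the barrier in electronic energy above the minimum at the reactant end of the path at ωB97M-V/def2-TZVP//B3LYP-D3(BJ)/def2-SVP in the gas phase was 29.1 kcal/mol too low.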